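`FC(F)[C:9]#[N+:2][S-:8].CCO[CH:1]=[C:3](C)C`

Two bonds have to be made, C9-C1 and S8-C3, and two have to give up bond order, C9-N2 and C1-C3: `FC(F)[C:9]#[N+:2][S-:8].CCO[CH:1]=[C:3](C)C>>CCO[C@@H:1]1[C:9](C(F)F)=[N:2][S:8][C:3]1(C)C`. As drawn, from left to right, this step is a 1,3-dipolar cycloaddition of a nitrile sulfide to an alkene.

The nitrile sulfide `FC(F)[C:9]#[N+:2][S-:8]` is a chain of three heavy atoms, C9, N2 and S8. C9 is triple-bonded to N2, N2 carries a formal plus charge, and S8, at the other end of the chain, carries a formal minus charge. Beyond the chain, C9 bears a difluoromethyl group, whose carbon has two fluorines and one hydrogen. S8 bears nothing else, and N2 has only C9 and S8 as neighbours.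

The alkene `CCO[CH:1]=[C:3](C)C` has its double bond between C1 and C3. C1 bears one hydrogen and an ethoxy group, attached through its oxygen. C3 bears two methyl groups and no hydrogen. The two alkene carbons are differently substituted, and the drawn product pairs them with the chain's ends in one particular way: C9-C1 forms at the ethoxy carbon, and S8-C3 forms at the dimethyl carbon. C9-N2 drops to a double bond, and C1-C3 drops to a single bond. Nothing leaves either molecule.

The product `CCO[C@@H:1]1[C:9](C(F)F)=[N:2][S:8][C:3]1(C)C` has a new five-membered ring of C1, C9, N2, S8 and C3, and the formal charges on N2 and S8 are gone. C1 now bears its hydrogen and ethoxy group as a drawn stereocentre, C3 has its two methyl groups next to S8, and C9 has the difluoromethyl group and a double bond to N2.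

On geometries from B3LYP-D3(BJ)/def2-SVP throughout: electronic energies in the gas phase, with barriers from the separated molecules. From B3LYP/def2-SVP to B3LYP-D3(BJ)/def2-SVP this step's barrier goes from 12.6 kcal/mol to 2.9 kcal/mol: by -9.7 kcal/mol. For that change the class's median is -9.6 kcal/mol over 462 steps computed alike; eight of ten lie between -11.5 kcal/mol and -7.5 kcal/mol; this step lies inside that span. The barrier at B3LYP/def2-SVP with the class's median added came within 2.1 kcal/mol of the barrier at B3LYP-D3(BJ)/def2-SVP in eight of ten or more of these steps: allow for as much on a next step of the class. This step's own sum, 3.0 kcal/mol, misses its barrier at B3LYP-D3(BJ)/def2-SVP by 0.1 kcal/mol: within the allowance; taken as it is, the barrier at B3LYP/def2-SVP misses that at B3LYP-D3(BJ)/def2-SVP by 9.7 kcal/mol; this step is one of the 462 steps counted.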